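The question is which bonds change, and between which labelled atoms, in the step `Cc1ccc[n:3]c1.C[C:9]1(C(F)(F)F)[O:4][O:2]1>>Cc1ccc[n+:3]([O-:4])c1.C[C:9](C(F)(F)F)=[O:2]`.

N3 is the ring nitrogen of `Cc1ccc[n:3]c1`. It is bonded to two ring carbons, each of which carries a hydrogen, and one of these two carbons is bonded to the ring carbon that bears the methyl group. That ring has six atoms, one nitrogen and five carbons. Its partner, `C[C:9]1(C(F)(F)F)[O:4][O:2]1`, holds O4 and O2 bonded to each other and both bonded to C9. C9 also carries a methyl group and a trifluoromethyl group, whose carbon bears three fluorine atoms, and C9 has no hydrogen. This molecule is a three-membered ring of two oxygens and one carbon.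

The step drawn here, read from left to right, is an oxidation of a pyridine at nitrogen to its N-oxide by a dioxirane.

O4 is the atom that passes to the nitrogen. On the product side N3-O4 is a new bond. O4-O2 breaks and O4-C9 breaks, and with these two bonds gone the three-membered ring is open. O2-C9 rises to a double bond. In `Cc1ccc[n+:3]([O-:4])c1`, N3 has three neighbours, the two ring carbons and O4, and bears a formal positive charge, while O4 is bonded to N3 alone and bears a formal negative charge. The other product, `C[C:9](C(F)(F)F)=[O:2]`, is a ketone: C9 has three neighbours, namely O2, the methyl group and the trifluoromethyl group, and O2 is bonded to C9 alone.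

All energies are electronic energies in the gas phase; by reaction energy is meant the difference between the separate, relaxed molecules of the two sides; one set of geometries, optimised at B3LYP-D3(BJ)/def2-SVP, serves both levels. The reaction energy of this step is -34.2 kcal/mol at B3LYP/def2-SVP, -34.5 kcal/mol at B3LYP-D3(BJ)/def2-SVP; the shift is -0.3 kcal/mol. For this class (36 counted steps), shifts run from -1.3 kcal/mol to -0.3 kcal/mol in eight cases of ten, with a median of -0.7 kcal/mol; this step is among those counted and lies at the upper end of that span. As to a further step of the class, take 0.7 kcal/mol off its reaction energy at B3LYP/def2-SVP to estimate the one at B3LYP-D3(BJ)/def2-SVP, give or take 0.6 kcal/mol, that span's farthest reach from its median; such a margin covers the move from one level to the other and says nothing of the error left at the second; 0.6 kcal/mol of margin on a median of 0.7 kcal/mol is more than half: what carries to a further step is the direction of the shift more than its size. Worked on this step, -34.2 kcal/mol less 0.7 kcal/mol makes -34.9 kcal/mol; the value computed at B3LYP-D3(BJ)/def2-SVP is -34.5 kcal/mol, 0.4 kcal/mol away, inside the margin; without the median shift the two values lie 0.3 kcal/mol apart: on this step the rule widens the gap.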